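In `C[C:5](C)=[N+:1]([O-:7])C(N)=O` the carbon C5 bears two methyl groups and is drawn with a double bond to N1. N1 carries a formal positive charge, the oxygen O7 with its formal negative charge, and a carbonyl carbon that holds an amino group. O7 is bonded to N1 alone.

What must change to reach `C[C:5]1(C)[O:7][N:1]1C(N)=O`? O7 and C5 are both neighbours of N1, so a bond between them closes a ring of three atoms. C5-O7 forms. C5-N1 drops to a single bond. The formal charges on N1 and O7 are gone in the product as drawn, while the two methyl groups and the group on N1 stay where they were. The labelled reaction is `C[C:5](C)=[N+:1](C(N)=O)[O-:7]>>C[C:5]1(C)[O:7][N:1]1C(N)=O`.

How high is the saddle point of this ring closure, and where does the product lie against the open form? An energy needs its convention, and here the level is B3LYP-D3(BJ)/def2-SVP in the gas phase and the energies are given in electronic energy, unless something else is named; a barrier is counted from the minimum at the reactant end of the path. The saddle point and the minima on both sides of it were optimised at that level; every other level named below is a single point on those geometries.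

For the climb from the open form the calculation finds a barrier in electronic energy above the minimum at the reactant end of the path at B3LYP-D3(BJ)/def2-SVP in the gas phase that comes to 42.5 kcal/mol. Between the two ends of the path there is a reaction energy in electronic energy between the minima at the two ends of the path at B3LYP-D3(BJ)/def2-SVP in the gas phase that comes to 10.0 kcal/mol.

What does the same functional and basis set give once the dispersion term is left out? The computed climb is a barrier in electronic energy above the minimum at the reactant end of the path at B3LYP/def2-SVP//B3LYP-D3(BJ)/def2-SVP in the gas phase that comes to 42.6 kcal/mol. Set against the geometry's own level, in electronic energy in the gas phase, the change from B3LYP-D3(BJ)/def2-SVP to B3LYP/def2-SVP//B3LYP-D3(BJ)/def2-SVP moves the barrier, counted from the minimum at the reactant end of the path, by 0.0 kcal/mol, which counts as about the same. For the ring against the open form this level has a reaction energy in electronic energy between the minima at the two ends of the path at B3LYP/def2-SVP//B3LYP-D3(BJ)/def2-SVP in the gas phase that comes to 9.8 kcal/mol.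

What does the third level, with another functional and another basis set, make of these geometries? The single points yield a barrier in electronic energy above the minimum at the reactant end of the path at ωB97M-V/def2-TZVP//B3LYP-D3(BJ)/def2-SVP in the gas phase that comes to 38.8 kcal/mol. The ring and the open form are separated there by a reaction energy in electronic energy between the minima at the two ends of the path at ωB97M-V/def2-TZVP//B3LYP-D3(BJ)/def2-SVP in the gas phase that comes to 2.6 kcal/mol. As for the shift against the level of the geometries, in electronic energy in the gas phase, the change from B3LYP-D3(BJ)/def2-SVP to ωB97M-V/def2-TZVP//B3LYP-D3(BJ)/def2-SVP lowers the barrier, counted from the minimum at the reactant end of the path, by 3.7 kcal/mol.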